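`C[C:5]1(C)[C:7](N)=[C:9](O)[CH:3]1N`

In step 1 C5-C3 breaks. What does that leave behind? The answer has to be read off the drawing of the starting molecule, `CC1(C)C(N)=C(O)C1N`. It is a four-membered ring made of carbon alone. With labels it reads `C[C:5]1(C)[C:7](N)=[C:9]([OH:4])[CH:3]1N`. C5 carries two methyl groups, C7 an amino group, C9 the hydroxyl group with O4, and C3 a hydrogen and an amino group of its own. C7 and C9 share the one double bond of the ring, and C5 and C3 close the ring on the opposite side. Where C5-C3 breaks, the ring is opened, and the four carbons remain as an open row with C5 and C3 as its termini.

The product is `CC(C)=C(N)/C(O)=C\N`, with labels `C[C:5](C)=[C:7](N)/[C:9]([OH:4])=[CH:3]\N`. Set beside the reactant, its double bonds stand in other places. C7-C5 rises to a double bond, C9-C7 drops to a single bond, and C9-C3 rises to a double bond. The ring with one double bond has given an open diene, with two methyl groups on C5, amino groups on C7 and C3, and the hydroxyl group on C9.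

A drawing tells which bonds change. What the change costs is a question for a calculation, and a sceptic wants the terms of the count laid down beforehand.

A barrier counts from the molecule before its step, optimised on its own; all energies are electronic energies, without zero-point or thermal corrections, at B3LYP-D3/TZVP in the gas phase. Bond orders and charges are ours, at B3LYP-D3(BJ)/def2-SVP on the RGD1 data set's geometries; the energies, at B3LYP-D3/TZVP, are the set's own; it tied each saddle point to its reaction by a trained classifier and reports no path followed from any of them at a DFT level. The data set lists step 1 in the opposite direction: there the side told here as the reactant is listed as the product, and the barrier told here is counted from the data set's own energies of the saddle point and of that side.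

How high does the ring opening stand? On these terms it comes with a barrier of 32.0 kcal/mol for step 1. What does the saddle point look like? The reacting atoms form a ring of four atoms there, and the thing to know is how much of each bond is present. For that, by bond order is meant the Wiberg bond order in the IAO basis, by charge the IAO charge, at B3LYP-D3(BJ)/def2-SVP on the data set's geometries. The breaking bond shows C5-C3 at 2.32 Å at the saddle point of step 1 and a bond order of 0.44 for C5-C3. For the three other ring bonds the calculation finds a bond order of 1.25 for C9-C3, a bond order of 1.44 for C9-C7 and a bond order of 1.23 for C7-C5.

Where does the open diene lie? The computed answer is a reaction energy of -10.4 kcal/mol for step 1. With the text arrived at the diene, which of its two exits stands lower? From the product of step 1 the way back is lower than the way on: 42.4 kcal/mol back over step 1's saddle point, 69.2 kcal/mol on over step 2's.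

The second step needs its atoms named, and what a label is worth has to be said beforehand.

An atom keeps its label through the whole chain. Among like atoms of a molecule, which one carries a label on is our convention, no finding.

In step 2 C7-C3 forms and C9-C7 breaks. What molecule does that give? In the diene C7 is bonded to C9, and C3 sits one bond beyond, on the other side of C9. In the product C7 is bonded to C3. That product is `[H]/[O+]=[C-]\C(N)C(N)=C(C)C`, with labels `[H]/[O+:4]=[C-:9]\[CH:3](N)[C:7](N)=[C:5](C)C`. What has changed can be read off atom by atom. C3 is drawn with single bonds alone: to its hydrogen, to its amino group, to C9 and to C7. C9-C3 drops to a single bond. C9-O4 rises to a double bond as drawn, with a formal positive charge on O4 and a formal negative charge on C9. C9 is left with two neighbours, O4 and C3. The double bond from C7 to the carbon with the two methyl groups is drawn on both sides of this step.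

What does such a shift cost? For it the calculation reports a barrier of 69.2 kcal/mol for step 2. What is there to see at the top? At the saddle point three of the four reacting atoms, C3, C7 and C9, form a ring, and the changing bond to O4 lies outside it. How far is C7 from each of its two partners there? The optimised structure has 1.80 Å for C7-C3 and 1.77 Å for C9-C7 at the saddle point of step 2. To these lengths belong a bond order of 0.54 for C7-C3 and a bond order of 0.56 for C9-C7. Beside them stand a bond order of 1.21 for C9-C3 and a bond order of 1.12 for C9-O4.

And the product side? The computed step has a reaction energy of 42.7 kcal/mol for step 2. The way back meets a reverse barrier of 26.5 kcal/mol for step 2.

Both steps are told. May their energies be laid on one scale? What that joining is worth has to be said ahead of any such number.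

We have joined these steps, which the data set holds as separate entries: one entry's product is the next entry's reactant, and its energies in the two entries agree within 0.05 kcal/mol. The numbers do not say that a molecule would take this road.

How is a height on that scale made? The product of step 1 lies 10.4 kcal/mol below the starting molecule; step 2's barrier is 69.2 kcal/mol; so its saddle point lies 58.8 kcal/mol above the starting molecule. Which point stands highest? The highest point of this chain is the saddle point of step 2, 58.8 kcal/mol above the starting molecule. Where does this road stop? This chain ends 32.3 kcal/mol above the starting molecule. How do the two barriers compare? Step 2 has the largest barrier, 69.2 kcal/mol, which is also the largest rise to any later saddle point: judged by electronic energy, it is the slowest step of this chain.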